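I begin with the bonds that form and break. Here is the step: `[Pd+:2]<-1<-2(<-[P:4](C)(C)CC[P:3]2(C)C)(<-[CH:1](=[CH2:5]1)C(OC)=O)[c:6]1cc(Cn2c(C)cc(n2)C(=O)O)n2c(cc(CCCC)n2)c1>>[Pd+:2]<-12<-3(<-[P:4](CC[P:3]1(C)C)(C)C)<-[cH]1[c:6]3([CH2:5][C@@H:1]2C(OC)=O)cc(Cn2c(C)cc(n2)C(=O)O)n2c1cc(n2)CCCC`. In the drawing C6-C5 forms while Pd2-C5 breaks and Pd2-C6 loosens. I name what I see. As drawn, the step is an insertion of an alkene into a bond between cationic palladium and an aryl carbon. The alkene is methyl acrylate: C1 carries the ester and C5 is the terminal methylene. The origin of both geometries and energies is a neural network potential named OrbMol v2. Now the aryl group. It is a fused pair of rings, a pyridine ring sharing its nitrogen with a pyrazole ring, and C6 sits on the pyridine ring. A butyl chain hangs on the pyrazole ring. A methylene on the pyridine ring links to a second pyrazole, which bears a methyl group and a carboxylic acid.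

How do I read the marks around the metal? An arrow marks a ligand atom that lends electrons to the metal, and neighbouring carbons with arrows are held side-on as one unit. What sits on the metal? At the start Pd2 holds bis(dimethylphosphino)ethane. P3 and P4 form a ring with Pd2 through their carbon bridge. What charge do I carry? The complex holds a single positive charge, and no counterion was included. Which atoms lie opposite each other on Pd2? On Pd2, C6 lies opposite P3 at the start and C1 opposite P4 at the end; forms with the ligands rearranged were not computed. How does the alkene lie at the start? At the start the alkene already lies near the plane of the other ligands, and the cost of turning it from an upright form is not counted. What holds the aryl ring at the end? At the end the ring that moved is held side-on by Pd2, through C6 and a neighbouring carbon, drawn as two arrows. In the final drawing C5 is a methylene between C1 and C6.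

I walk the points in turn, and I take the new bond first. C6-C5 moves from 2.72 Å through 2.06 Å at the top of the barrier to 1.52 Å. Next comes the aryl carbon on the metal. Pd2-C6 moves from 2.06 Å in the starting form to 2.14 Å at the top of the barrier. Then the terminal carbon. Pd2-C5 passes from 2.33 Å through 2.31 Å at the top of the barrier to 2.70 Å. Then the old alkene bond. C1-C5 comes to 1.42 Å at the top of the barrier, against 1.36 Å in the starting form and 1.53 Å in the final form. C1 stays on the metal throughout. Pd2-C1 is 2.15 Å at the top of the barrier and 2.10 Å in the final form. Now the phosphorus side. Pd2-P3 goes from 2.36 Å in the starting form to 2.29 Å at the top of the barrier and to 2.25 Å in the final form. At the top of the barrier Pd2-P4 is 2.31 Å; it is 2.28 Å in the starting form and 2.35 Å in the final form. The angle P3-Pd2-P4 is 85° at all three points.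

OrbMol v2 aims to copy ωB97M-V/def2-TZVPD; a small network taught at this level on similar steps corrected its electronic energies. Now I turn to the energies. Gas-phase electronic energy is meant, measured from the first minimum, where nothing else is named. I read a 7.4 kcal/mol barrier in electronic energy. The barrier is that of a single initial conformer. I also get a barrier that comes to 7.4 kcal/mol in free energy (298 K, one atmosphere, low modes treated after Grimme). Thermal terms were taken from the potential without the correction. Then I look at the end of the step. Counted from the start, the final form is 20.3 kcal/mol lower in electronic energy. In free energy at 298 K the end lies at -19.0 kcal/mol against the start. I note 27.7 kcal/mol in electronic energy for the reverse step.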